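I start with the drawing: `[cH:3]1[cH:11][n:5][n:1][cH:4][n:10]1.C[C:7](C)=[CH:9]C=O>>C[C:7]1(C)[C@@H:11]2[CH:3]=[N:10][C@@H:4]([N:1]=[N:5]2)[C@H:9]1C=O`.

C7 carries two methyl groups. C9 carries one hydrogen and the aldehyde group. So the alkene has one end with no hydrogen and one end that holds the carbonyl. Now the ring. It has six atoms, three of them nitrogen. C11 has C3 and N5 as neighbours. C4 has N1 and N10 as neighbours, so it stands between two nitrogens. C3 has C11 and N10 as neighbours. N1 and N5 are bonded to each other. C3, C4 and C11 each carry one hydrogen.

What must change? I compare the two sides. Two bonds form: C11-C7 and C4-C9. C7-C9 drops to a single bond. N5-N1 rises to a double bond. C3-N10 rises to a double bond. C11-N5, N1-C4, C3-C11 and C4-N10 each drop to a single bond. The product keeps N1 and N5 as a double-bonded bridge between C4 and C11. The methyl groups stay on C7. The aldehyde group stays on C9. The drawing marks C4, C9 and C11 as stereocentres in the product. That is all I can read off directly.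

The step drawn here, read from left to right, is a Diels-Alder reaction of an azine with an alkene.

Now the expectations. The forecaster reasoned that three ring nitrogens would make the ring electron-poor. It reasoned that the aldehyde group would make the alkene electron-poor too. The forecaster concluded that the partners would be poorly matched. It expected a high barrier for that reason.

Then the bonds. The forecaster judged C4 the most electrophilic ring carbon. The forecaster argued that C7 would have to become a quaternary centre. It expected the bond at C7 to trail for that reason. So C4-C9 should change before C11-C7. The forecaster pictured a single saddle with no intermediate, a path in one stage. The forecaster reasoned that the high barrier and the mismatch would give a central transition state.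

Now I walk the path from the reactant end. Before any number I fix my terms. Unless something else is named, an energy here is an electronic energy at B3LYP-D3(BJ)/def2-SVP in the gas phase, and a barrier is counted from the complex of the two partners. The bond orders are of Wiberg's kind, in the IAO basis and the charges are IAO charges.

I hold on to two contacts, C11-C7 and C4-C9. Each stop gives me a place on the stretch, an energy, two lengths and two bond orders. What stands between the ring and the alkene at my first stop? At 51% of the stretch of the path in which the bonds change the electronic energy at B3LYP-D3(BJ)/def2-SVP in the gas phase is 26.2 kcal/mol above the complex of the two partners, with C11-C7 at 2.16 Å (bond order 0.36), C4-C9 at 2.13 Å (0.37).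

I note that and look for the top of the climb. Where does the transition state lie? The transition state lies at 55% of the stretch of the path in which the bonds change. The blind forecast that the transition state would be central holds: judged by how far the bond changes have come, the transition state is central.

How high is that saddle point? The calculation assigns it a 26.4 kcal/mol barrier in electronic energy above the complex of the two partners at B3LYP-D3(BJ)/def2-SVP in the gas phase. Beside it stands a 27.0 kcal/mol barrier in electronic energy above the complex of the two partners at ωB97M-V/def2-TZVP//B3LYP-D3(BJ)/def2-SVP in the gas phase. The blind forecast of 29.0 kcal/mol for the barrier in electronic energy above the complex of the two partners at B3LYP-D3(BJ)/def2-SVP in the gas phase was 2.6 kcal/mol too high.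

What of the two forming bonds at that saddle point? C11-C7 and C4-C9 are about equally far along at the transition state. The sequence comes next. The blind forecast that C4-C9 would change before C11-C7 along the path does not hold: along the path C11-C7 and C4-C9 change together. C11-C7 is half changed at 59% of the stretch of the path in which the bonds change, and C4-C9 is half changed at 59% of that stretch.

How many stages does the path have? The blind forecast that the path would run in one stage holds: the path has a single stage.

I go on past the saddle point and read the same two bonds once more. At 73% of the stretch of the path in which the bonds change the electronic energy at B3LYP-D3(BJ)/def2-SVP in the gas phase is 21.3 kcal/mol above the complex of the two partners, with C11-C7 at 1.94 Å (bond order 0.64), C4-C9 at 1.89 Å (0.66). The point at 73% of that stretch is not the path's end: its energy stands 20.5 kcal/mol above the minimum at the product end of the path. The computed step has a reaction energy of 0.8 kcal/mol in electronic energy between the minima at the two ends of the path at B3LYP-D3(BJ)/def2-SVP in the gas phase. For steps of this kind the more reliable ωB97M-V/def2-TZVP puts the reaction energy about 6 kcal/mol lower than B3LYP-D3(BJ)/def2-SVP does, which would make it about -5 kcal/mol for this step. In electronic energy the step is therefore downhill, not uphill.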